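`C[B:5](C)[O:1][CH:3]=[CH2:9].[CH2:7]=[O:6]>>C[B:5](C)[O:6][CH2:7][CH2:9][CH:3]=[O:1]` is the hydrogen member, and `C[B:5](C)[O:1][CH:3]=[CH2:9].C[CH:7]=[O:6]>>C[B:5](C)[O:6][C@H:7](C)[CH2:9][CH:3]=[O:1]` is the methyl member. The pair shown is made of two reactions of a single class: each time, from left to right as drawn, an aldol addition of a boron enolate to an aldehyde over a ring of six in which boron passes from the enolate's oxygen to the aldehyde's.

The single change between the two reactions is the group on C7: a hydrogen in the hydrogen member, a methyl group in the methyl member. The left-hand side of each reaction has two molecules: the boron enolate, with B5 bonded to O1 and a double bond C9-C3, and the aldehyde, with its double bond O6-C7. The right-hand side has one open chain, with B5 bonded to O6 and an aldehyde group at C3 and O1. In both reactions, C9-C7 and B5-O6 are new bonds, and O1-B5 is lost. C3-O1 rises to a double bond; C9-C3 and O6-C7 each drop to a single bond. On both sides of the methyl member, the varied methyl group stands directly on C7, an atom whose bonds change.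

One definition serves both members: right-hand side less left-hand side, taken between the separate, relaxed molecules of the two sides; gas phase and electronic energy are common to the four reaction energies; reaction energies are ranked with their signs, the more negative being the lower, and not ranked at 1.0 kcal/mol or less apart; reactants and products keep the structures optimised at B3LYP-D3(BJ)/def2-SVP, at whichever level their energy is computed. The reaction energies at B3LYP-D3(BJ)/def2-SVP are -33.5 kcal/mol (the hydrogen member) and -28.0 kcal/mol (the methyl member); the difference comes to 5.5 kcal/mol, and the lower value belongs to the hydrogen member. Taken at ωB97M-V/def2-TZVP, the reaction energy is -31.8 kcal/mol in the hydrogen member's case and -26.6 kcal/mol in the methyl member's; the hydrogen member's reaction energy is the lower of the two, by 5.2 kcal/mol. On paper, the methyl member's reaction forwards and the hydrogen member's backwards add up to an exchange, whose energy is the methyl member's reaction energy less the hydrogen member's. From B3LYP-D3(BJ)/def2-SVP to ωB97M-V/def2-TZVP, +1.7 kcal/mol is the shift of the hydrogen member's reaction energy and +1.4 kcal/mol that of the methyl member's; with its sign, the difference is +5.5 kcal/mol before and +5.2 kcal/mol after the change, 0.3 kcal/mol apart. In this class, where 43 pairs of 38 reactions are counted, the median sizes are 1.4 kcal/mol for the shift of a reaction energy and 0.3 kcal/mol for the change of a difference; in eight pairs out of ten the change stays at 0.8 kcal/mol or less; a lower member can be named at B3LYP-D3(BJ)/def2-SVP in 29 pairs: at ωB97M-V/def2-TZVP the same member is lower in 27, the other in none, and the call is too close in 2; this pair was itself counted for the class. Looking ahead to the next pair of this class, the difference at ωB97M-V/def2-TZVP can be put equal to the one at B3LYP-D3(BJ)/def2-SVP, a rule that is off by 0.8 kcal/mol or less eight times out of ten; in 27 of the 29 ranked pairs the lower member stays the same; one reaction energy alone shifts by 1.4 kcal/mol in the median, at least double the 0.3 kcal/mol of a difference; the counts compare one setting with the other and give no verdict on either level. This pair's own difference changes by 0.3 kcal/mol between the two settings, within the rule's 0.8 kcal/mol; the hydrogen member stays the lower member, at B3LYP-D3(BJ)/def2-SVP and at ωB97M-V/def2-TZVP.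

How often such an estimate holds was counted on some computed cases of the class; for further cases it may hold less often.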